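Notes on one pair: `CC[C:1]#[N+:7][N-:6]C.C[Si](C)(C)[C:3]#[CH:2]>>CC[c:1]1[n:7][n:6](C)[c:3]([Si](C)(C)C)[cH:2]1` and `CC[C:1]#[N+:7][N-:6]C.COB(OC)[C:3]#[CH:2]>>CC[c:1]1[n:7][n:6](C)[c:3](B(OC)OC)[cH:2]1`.

The two reactions shown share their class: either one, taken from left to right as drawn, is a 1,3-dipolar cycloaddition of a nitrile imine to an alkyne.

Same in both members: the left-hand side holds the nitrile imine, with an ethyl group on C1, C1 triple-bonded to N7, N7 joined to N6 and a methyl group on N6, plus a formal positive charge on N7 and a formal negative charge on N6. Its partner in each case is a terminal alkyne, C2 triple-bonded to C3, with a hydrogen on C2. The right-hand side is one molecule with a five-membered ring of C1, N7, N6, C3 and C2. Two bonds form, C1-C2 and N6-C3, and they close that ring. C1-N7 and C2-C3, drawn triple on the left-hand side, are double bonds of the ring when it is written with localised bonds, and the formal charges are gone.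

The one group that changes is the substituent on C3. In the trimethylsilyl member it is the trimethylsilyl group, attached through silicon; in the dimethoxyboryl member it is the dimethoxyboryl group, attached through boron. On both sides of each reaction this group stands directly on C3, an atom whose bonds change, and on the right-hand side C3 is the ring atom next to N6.

Two reaction energies within 1.0 kcal/mol of each other are too close to call; otherwise the more negative one is named as the lower; for both members the reaction energy is taken between the separate, relaxed molecules of the two sides, right-hand side less left-hand side; reactants and products keep the structures optimised at B3LYP-D3(BJ)/def2-SVP, where their harmonic frequencies are computed as well; neither the level nor the medium changes: each number is a reaction energy at B3LYP-D3(BJ)/def2-SVP in the gas phase; the conditions behind a free energy are an ideal gas at 1 atm for each molecule, and 298.15 K; two molecules end as one in both reactions: translation and rotation are given up for vibration, a loss of entropy that the free energy counts and the electronic energy does not.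

The trimethylsilyl member has a reaction energy of -106.4 kcal/mol in electronic energy, the dimethoxyboryl member one of -109.2 kcal/mol; the dimethoxyboryl member's reaction energy is the lower of the two, by 2.8 kcal/mol.

In free energy the trimethylsilyl member shows a reaction energy of -87.2 kcal/mol, the dimethoxyboryl member one of -87.8 kcal/mol: a difference of 0.6 kcal/mol, too close to call.

The difference, the dimethoxyboryl member's reaction energy less the trimethylsilyl member's, is what a formal exchange would cost or give: the dimethoxyboryl member's reaction forwards together with the trimethylsilyl member's backwards.

As the kind of energy changes, the trimethylsilyl member's reaction energy shifts by +19.2 kcal/mol, the dimethoxyboryl member's by +21.4 kcal/mol; the difference between the two changes by 2.2 kcal/mol, from -2.8 kcal/mol to -0.6 kcal/mol.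

From 136 reactions of this class 114 pairs were formed and counted: this change of the kind of energy shifts a reaction energy by 19.5 kcal/mol and the difference within a pair by 0.4 kcal/mol, median sizes; in eight pairs out of ten the difference changes by at most 1.0 kcal/mol; a lower member can be named in electronic energy in 87 pairs: in free energy the same member is lower in 83, the other in 1, and the call is too close in 3; that count includes this pair.

In the case of one more pair from this class, estimate the difference in free energy by the one in electronic energy; eight times out of ten the two lie within 1.0 kcal/mol; the lower member stays the lower in 83 of 87 pairs that can be ranked; single reaction energies are shifted at least twice as much, 19.5 kcal/mol against 0.4 kcal/mol in the median; the accuracy of the harmonic treatment is not what these counts test.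

The rule, applied to this pair, misses by 2.2 kcal/mol, outside the 1.0 kcal/mol allowed; and a ranking is possible in electronic energy (the dimethoxyboryl member lower) but not in free energy.

How often such an estimate holds was counted on some computed cases of the class; for further cases it may hold less often.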